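`C/[CH:1]=[CH:9]/[CH:7]=[CH2:5].O=C1N(C2CC2)C(=O)[CH:2]=[CH:8]1`

Two bonds have to form, C5-C8 and C1-C2. At the same stroke C8-C2, C9-C1 and C5-C7 each drop to a single bond, and C7-C9 rises to a double bond. The whole change is `C/[CH:1]=[CH:9]/[CH:7]=[CH2:5].O=C1N(C2CC2)C(=O)[CH:2]=[CH:8]1>>C[C@@H:1]1[CH:9]=[CH:7][CH2:5][C@@H:8]2C(=O)N(C3CC3)C(=O)[C@H:2]12`. The diene ends, C1 and C5, attach to the two carbons of the partner's double bond, C2 and C8. As drawn, C2 and C8 are equivalent in the free partner `O=C1C=CC(=O)N1C1CC1`: each carries one hydrogen and one carbonyl group.

The pair compared here differs in one group, the one on C1. It is methyl in `[CH2:5]=[CH:7]/[CH:9]=[CH:1]/C` and chloro in `[CH2:5]=[CH:7]/[CH:9]=[CH:1]/Cl`, and the partner stays the same. This group therefore stands directly on an atom that gains a bond, whereas C5, at the other end of the diene, carries two hydrogens in both members. Three questions arise. What does the exchange do to the barrier? Does it reach C1-C2 alone, or C5-C8 as well? What happens to the charge on the atom that carries the group?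

Energies are given in electronic energy at ωB97M-V/def2-TZVP//B3LYP-D3(BJ)/def2-SVP in the gas phase, unless something else is named, and a barrier is counted from the separated molecules. In the calculation, from the methyl member to the chloro member the barrier in electronic energy above the separated molecules at ωB97M-V/def2-TZVP//B3LYP-D3(BJ)/def2-SVP in the gas phase goes up by 2.3 kcal/mol, from 10.4 kcal/mol to 12.7 kcal/mol.

Each of the two transition states is endo, and in each the reacting atoms form a ring of six atoms. On the position along the path, the transition state is early in both members. Bond orders are Wiberg bond orders in the IAO basis and charges are IAO charges, at B3LYP-D3(BJ)/def2-SVP. The bond at the substituted carbon is C1-C2, and C5-C8 closes at the distant end. How far has each of them come in the two members, and what charges sit on C5, C8 and C2? Here the two members are about the same in the share of its change in bond order that C5-C8 has made, the share of its change in bond order that C1-C2 has made, the charge on C5, the charge on C8 and the charge on C2, all at the transition state. That leaves C1 itself, the atom bearing the group. At this carbon, the charge on C1 at the transition state of the chloro member, -0.12 e, is more negative than that at the transition state of the methyl member, -0.07 e.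

Where does the step end? The products `C[C@@H:1]1[CH:9]=[CH:7][CH2:5][C@@H:8]2C(=O)N(C3CC3)C(=O)[C@H:2]12` and `O=C1[C@@H:2]2[C@H:1](Cl)[CH:9]=[CH:7][CH2:5][C@@H:8]2C(=O)N1C1CC1` each hold a new six-membered ring made of C1, C9, C7, C5, C8 and C2, with its double bond at C7-C9. For these two end points, the reaction energy in electronic energy between the separate, relaxed molecules of the two sides at ωB97M-V/def2-TZVP//B3LYP-D3(BJ)/def2-SVP in the gas phase for the methyl member, -48.4 kcal/mol, and that for the chloro member, -49.3 kcal/mol, are about the same.

The two barriers can also be taken with the method that optimised the structures: the barrier in electronic energy above the separated molecules at B3LYP-D3(BJ)/def2-SVP in the gas phase for the methyl member, 3.4 kcal/mol, is lower than that for the chloro member, 5.6 kcal/mol.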